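`C/[N+:5]([CH2-:8])=[CH:2]/C#N.NC(=O)[CH:1]=[CH2:3]`

Let us put the bonds on the board. C2-C1 forms, and C8-C3 forms. Those are the two links that have to be made, and as drawn nothing is broken outright. The bond C1-C3 drops to a single bond, and so does C2-N5. The bond C8-N5 is a single bond in both drawings, and we give it no arrow of our own.

Now the partners. One is `C/[N+:5]([CH2-:8])=[CH:2]/C#N`. Its nitrogen N5 carries the formal positive charge and a methyl group. On one side of N5 stands the methylene carbon C8 with the formal negative charge. On the other side stands C2, drawn with a double bond to N5 and bearing the cyano group. The other partner is `NC(=O)[CH:1]=[CH2:3]`, an alkene in which C1 bears the primary amide group and C3 is the free methylene end. The product is `C[N:5]1[CH2:8][CH2:3][C@H:1](C(N)=O)[C@H:2]1C#N`. Counting round that ring we pass nitrogen and four carbons, so it is a five-membered ring, with the amide-bearing carbon next to the cyano-bearing carbon. The shape of the transition state in the calculation is endo, with the alkene partner s-cis.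

What do we want to know? How long are the two forming bonds at the reactant end of the path, and how long near its product end? Where on that stretch does the transition state lie? Do the bonds change in one go or in separate episodes? And how high is the barrier?

We need two conventions to read anything along the path. For the bonds, the bond orders are of Wiberg's kind, in the IAO basis. For the energies, energies are given in electronic energy at B3LYP-D3(BJ)/def2-SVP in the gas phase, unless something else is named, and a barrier is counted from the complex of the two partners.

We begin at the reactant end and look at the two carbon-carbon distances between the partners. 1% into the stretch of the path in which the bonds change, the electronic energy at B3LYP-D3(BJ)/def2-SVP in the gas phase stands at 0.9 kcal/mol above the complex of the two partners; C2-C1 is 2.86 Å long (bond order 0.06), C8-C3 is 2.67 Å long (0.11).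

Next we look for the saddle point. On this path the transition state lies at 29% of the stretch of the path in which the bonds change. By the computed bond changes, judged by how far the bond changes have come, the transition state is early.

How does each forming bond come along on its own account? For the bond at the cyano-bearing carbon, C2-C1 is half changed at 64% of the stretch of the path in which the bonds change. For the bond at the methylene carbon, C8-C3 is half changed at 40% of that stretch. On the question of episodes, along the path the bonds change in one stage.

We walk on toward the ring and look at the same two distances again, and at where the energy now stands. 76% into the stretch of the path in which the bonds change, the electronic energy at B3LYP-D3(BJ)/def2-SVP in the gas phase stands at 18.8 kcal/mol below the complex of the two partners; C2-C1 is 2.14 Å long (bond order 0.59), C8-C3 is 1.61 Å long (0.93).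

That leaves the height of the barrier. The path's own level yields a 3.3 kcal/mol barrier in electronic energy above the complex of the two partners at B3LYP-D3(BJ)/def2-SVP in the gas phase. A single-point energy on the same geometries yields a 4.9 kcal/mol barrier in electronic energy above the complex of the two partners at ωB97M-V/def2-TZVP//B3LYP-D3(BJ)/def2-SVP in the gas phase.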